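`C/C(=C\N)C[C:1](O)=[O:8].[H][H]`

Bonds to make or break here: C1-Ha, O8-Hb and Hb-Ha, where Ha and Hb name the atoms of molecular hydrogen, which carry no label on this drawing: `C/C(=C\N)C[C:1](O)=[O:8].[H][H]>>C/C(=C\N)C[CH:1](O)[OH:8]`. This step is classed by the bonds that change in it: a carbon-hydrogen bond forms, a hydrogen-oxygen bond forms, a hydrogen-hydrogen bond breaks and a carbon-oxygen double bond becomes a single bond; the other members are steps that start from two molecules, taken from a public data set and computed anew, that share this pattern. Of a structure only the changing bonds, and which of them have an atom in common, decide on membership; 9 non-hydrogen atoms is the largest member's size.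

Start with the acid, `C/C(=C\N)C[C:1](=[O:8])O`. C1 is its carboxyl carbon: a double bond to O8, a single bond to the hydroxyl oxygen, a single bond to a methylene carbon. Note for later: that methylene carbon leads on to an alkene carbon bearing a methyl group, and the far alkene carbon bears the amino group. The partner, `[H][H]`, is molecular hydrogen, just Hb and Ha joined to each other. Across the carbonyl, Ha ends up on C1 and Hb on O8. Hb-Ha breaks, C1-Ha forms, O8-Hb forms, and C1-O8 drops to a single bond. At the saddle point C1, O8, Hb and Ha make up a ring of four atoms. New in the product, `C/C(=C\N)C[CH:1](O)[OH:8]`, are C1-Ha and O8-Hb: C1 now bears one hydrogen, two hydroxyl groups and the methylene carbon, and O8 is a hydroxyl oxygen carrying Hb.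

The geometries come from B3LYP-D3(BJ)/def2-SVP; the barriers, electronic energies in the gas phase, count from the separated molecules. From B3LYP-D3(BJ)/def2-SVP to ωB97M-V/def2-TZVP this step's barrier goes from 67.2 kcal/mol to 69.9 kcal/mol: by +2.7 kcal/mol. Its class, 44 steps computed alike, has a median of +2.1 kcal/mol for that change, with eight of ten from +0.9 kcal/mol to +3.1 kcal/mol: this step lies inside that span. With the median of the class added, the barrier at B3LYP-D3(BJ)/def2-SVP met the one at ωB97M-V/def2-TZVP within 1.2 kcal/mol in eight of ten or more of the counted steps; the same sum and allowance serve for a next step computed alike. Taken as it is, this step's barrier at B3LYP-D3(BJ)/def2-SVP misses the one at ωB97M-V/def2-TZVP by 2.7 kcal/mol; once the median is added the distance is 0.6 kcal/mol (the sum: 69.3 kcal/mol): within the allowance. This step belongs to the 44 steps counted.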